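In the reaction `CC[N+:8](=[CH2:6])[O-:9].N#C[C:7](C#N)=[CH2:4]>>CC[N:8]1[CH2:6][CH2:4][C:7](C#N)(C#N)[O:9]1`, two bonds have to be made, C6-C4 and O9-C7, and no atom leaves either partner. One partner, `CC[N+:8](=[CH2:6])[O-:9]`, is a nitrone: N8 carries an ethyl group, a double bond to the methylene carbon C6 and a single bond to O9, with a formal positive charge on N8 and a formal negative charge on O9. The other partner, `N#C[C:7](C#N)=[CH2:4]`, is an alkene whose methylene carbon C4 is double-bonded to C7, and C7 bears two cyano groups. The product `CC[N:8]1[CH2:6][CH2:4][C:7](C#N)(C#N)[O:9]1` settles which end goes where: C6, a methylene carbon, is joined to C4, the other methylene carbon, and O9 is joined to C7, the carbon that bears the cyano groups. C4 and C6 each keep their two hydrogens, and C7, which has none on either side of the arrow, ends with four bonds, to O9, to C4 and to the two cyano carbons. Walking around the product, N8, C6, C4, C7 and O9 make up a ring of five atoms, with the ethyl group still on N8. C6-N8 drops to a single bond and C4-C7 drops to a single bond, while N8-O9 is drawn as a single bond on both sides of the arrow. N8 has three single bonds in the product and O9 has two, and neither bears a formal charge there. The two cyano groups stand on C7 in reactant and product alike, and none of their bonds is among those that change. At the saddle point the reacting atoms form a ring of five atoms, C4, C6, N8, O9 and C7. How high is the saddle point that leads from these two partners to this product?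

Energies are electronic, at B3LYP-D3(BJ)/def2-SVP; the barrier is counted from the complex of the two partners; each number in a solvent rests on single points at the gas-phase geometries and is set against the gas phase; 0.5 kcal/mol or less counts as about the same. For this step the calculation gives a barrier of 6.2 kcal/mol in the gas phase. In acetonitrile the conductor-like model lowers the barrier by 1.8 kcal/mol and SMD lowers it by 2.8 kcal/mol. In toluene the conductor-like model lowers the barrier by 0.9 kcal/mol and SMD lowers it by 1.3 kcal/mol. In the conductor-like model the barrier comes out 0.9 kcal/mol lower in acetonitrile than in toluene. By charge is meant the IAO charge. The labelled atoms are the methylene carbons C4 and C6, the cyano-bearing carbon C7, the nitrogen N8 with its ethyl group and the oxygen O9; at them C6-C4 and O9-C7 form, C6-N8 drops to a single bond and C4-C7 drops to a single bond. Signs aside, the labelled atoms bear 0.14 e less charge at the transition state than at the reactant end of the path. Take 100 steps computed alike whose labelled atoms bear over 0.10 e less charge, signs aside, at the transition state: acetonitrile in the conductor-like model lowers the barrier in 31 of them, leaves it about the same in 36 and raises it in 33; this step is among the 31 with the lower barrier; in SMD acetonitrile lowers this step's barrier.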